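On seeing the structures, the forecaster thought of the diazo carbon and the two groups it carries before anything else. The step as drawn is `CC(=O)[C:5](C)=[N+:4]=[N-:3].C[C:9]#[C:8]C1OCCO1>>CC(=O)[C@@:5]1(C)[N:4]=[N:3][C:8](C2OCCO2)=[C:9]1C`. The step drawn here, read from left to right, is a 1,3-dipolar cycloaddition of a diazo compound to an alkyne. Partner A is `CC(=O)[C:5](C)=[N+:4]=[N-:3]`, which bears N3, N4 and C5, and partner B is `C[C:9]#[C:8]C1OCCO1`, which bears C8 and C9. In partner A, N3 is the terminal nitrogen and is bonded only to N4, while N4 is bonded to C5. C5 carries a methyl group and the carbonyl carbon of a ketone. In partner B, C8 and C9 are the two carbons of the triple bond: C8 carries a ring with two oxygen atoms, and C9 carries a methyl group. Two bonds form, C5-C9 and N3-C8, and a ring of five atoms closes. In the product, C5 is a ring carbon that still bears its methyl group and its ketone.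

The forecaster reasoned that the ketone on C5 would make the dipole electron-poor and a sluggish nucleophile. It reasoned that the alkyl-type groups on partner B would leave the alkyne an ordinary partner for the dipole. The main interaction should then be the alkyne donating into the dipole. The forecaster expected N3, as the electrophilic end, to lead the bonding. It reasoned that the two groups on C5 and the methyl group on C9 would hold the C5-C9 contact back. N3-C8 should therefore be the shorter of the two forming bonds at the transition state. For the barrier, the forecaster argued that neither partner would be strongly activated, and that the ketone would stabilise the dipole. The forecaster judged that the exothermic ring closure would keep the transition state from being late; it concluded that the transition state would be central, with both forming bonds still long.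

The calculation now takes over, and what follows is electronic energy at ωB97M-V/def2-TZVP on geometries from B3LYP-D3(BJ)/def2-SVP in the gas phase, with each barrier counted from the complex of the two partners, wherever nothing else is named. The frontier orbitals of the two molecules are the natural place to begin. Partner A has the HOMO of partner A at -6.5 eV at B3LYP-D3(BJ)/def2-SVP and the LUMO of partner A at -2.0 eV at B3LYP-D3(BJ)/def2-SVP. Partner B has the HOMO of partner B at -6.9 eV at B3LYP-D3(BJ)/def2-SVP and the LUMO of partner B at 0.8 eV at B3LYP-D3(BJ)/def2-SVP. Between the two molecules, the gap from the HOMO of partner A to the LUMO of partner B at B3LYP-D3(BJ)/def2-SVP, 7.3 eV, is larger than the gap from the HOMO of partner B to the LUMO of partner A at B3LYP-D3(BJ)/def2-SVP, 5.0 eV.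

The saddle point that joins them has a single imaginary frequency of 432i cm-1, and along the path the bonds change in one stage. For the climb to this point, the barrier in electronic energy above the complex of the two partners in the gas phase, always with the saddle point and the minima on both sides as optimised at B3LYP-D3(BJ)/def2-SVP, comes to 22.8 kcal/mol at B3LYP-D3(BJ)/def2-SVP, 21.6 kcal/mol at PBE0-D3(BJ)/def2-SVP, 22.0 kcal/mol at PBE0-D3(BJ)/def2-TZVP, 25.1 kcal/mol at ωB97X-D/6-311+G(d,p) and 23.7 kcal/mol at ωB97M-V/def2-TZVP. The blind forecast of 25.0 kcal/mol for the barrier in electronic energy above the complex of the two partners at ωB97M-V/def2-TZVP//B3LYP-D3(BJ)/def2-SVP in the gas phase came out 1.3 kcal/mol too high, which counts as a hit. Beyond the saddle point lies the product, with a reaction energy of -44.1 kcal/mol between the minima at the two ends of the path, in electronic energy at ωB97M-V/def2-TZVP//B3LYP-D3(BJ)/def2-SVP in the gas phase. A polar continuum is the next thing to try: the barrier, counted from the complex of the two partners, moves by 0.2 kcal/mol on the way from the gas phase into the SMD (solvation model based on density) continuum model of acetonitrile, at B3LYP-D3(BJ)/def2-SVP, in electronic energy: the two values count as about the same.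

Now the geometry. The transition state is s-trans, with the oxygen of the carbonyl group on C5 on the side of its bond to C5 away from the double bond C5-N4. The optimised structure has C5-C9 measuring 2.30 Å at the transition state. The forecast of 2.45 Å for C5-C9 came out 0.15 Å too long, which counts as a hit. The second forming bond appears with N3-C8 measuring 2.16 Å. The forecast of 2.15 Å for N3-C8 came out 0.01 Å too short, which counts as a hit. In the finished ring the calculation has C5-C9 measuring 1.51 Å at the product end of the path and N3-C8 measuring 1.42 Å.

How far have the bonds come at the saddle point? For this question, the bond orders are of Wiberg's kind, in the IAO basis and the charges are IAO charges, at B3LYP-D3(BJ)/def2-SVP. The forming bonds carry a C5-C9 bond order of 0.27 at the transition state and an N3-C8 bond order of 0.31. Elsewhere among the reacting atoms the structure has a C5-N4 bond order of 1.24, a C9-C8 bond order of 2.43 and an N4-N3 bond order of 2.25. In terms of progress, the two forming bonds have made 28% of their change in bond order on average. The pair of forming bonds shows a synchronicity of 0.99 at the transition state. At the transition state, N3-C8 and C5-C9 are about equally far along. On where the saddle point stands along the path, the blind forecast that the transition state would be central does not hold: the transition state is early.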